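The bonds to be made and broken stand in `C[BH-:1](C)[O+:4]=[CH:2]C1CC1>>C[B:1](C)[O:4][CH2:2]C1CC1`: H1-C2 forms and B1-H1 breaks. The step drawn here, read from left to right, is a hydride shift from boron to carbon in the Lewis adduct of a borane and a carbonyl compound.

On the left stands the adduct of dimethylborane and cyclopropanecarbaldehyde. Its boron, B1, carries a formal negative charge and four substituents: two methyl groups, H1 and O4. O4 carries a formal positive charge and a double bond to C2, and C2 bears one hydrogen and the cyclopropyl group. On the right stands the cyclopropylmethyl ester of dimethylborinic acid, with no formal charge on any atom. B1 there holds two methyl groups and O4, three substituents in all. C2-O4 drops to a single bond, and O4 is joined by single bonds to B1 and C2. C2 bears the former H1, a second hydrogen and the cyclopropyl group.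

Reaction energies are differences between the reactant and the product, each at its lowest located minimum; one set of geometries, optimised at B3LYP-D3(BJ)/def2-SVP, serves both levels; all energies are electronic energies in the gas phase. The reaction energy of this step is -42.5 kcal/mol at M06-2X/def2-TZVP, -40.7 kcal/mol at ωB97M-V/def2-TZVP, a shift of +1.8 kcal/mol. Within the class, over 253 counted steps, the median shift is +2.2 kcal/mol, with eight of ten between +1.8 kcal/mol and +2.6 kcal/mol; this step, one of those counted, lies at the lower end of that span. With a further step of this class in hand, the class's rule gives its reaction energy at ωB97M-V/def2-TZVP as the one at M06-2X/def2-TZVP plus 2.2 kcal/mol, give or take 0.4 kcal/mol, as far as that span reaches from the median; the margin tells how well the one level can stand in for the other in this class, not how accurate either is. On this step: -42.5 kcal/mol plus 2.2 kcal/mol gives -40.3 kcal/mol; at ωB97M-V/def2-TZVP the calculation gives -40.7 kcal/mol; the difference, 0.4 kcal/mol, is inside the margin.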